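`C[Si](C)(C)C[C:3]([CH:9]=[CH2:5])=[N+:7]=[N-:2]`

The structures as drawn put a trimethylsilylmethyl group on C3, with a vinyl group and a diazo unit as its neighbours: `C[Si](C)(C)C[C:3]([CH:9]=[CH2:5])=[N+:7]=[N-:2]>>C[Si](C)(C)C[C:3]1=[CH:9][CH2:5][N:2]=[N:7]1`.

The step drawn here, read from left to right, is a 1,5-electrocyclisation of a vinyldiazo compound to a 3H-pyrazole.

What does the reactant look like along its reacting atoms? They make an open chain of five atoms: C5, C9, C3, N7, N2. C5 is a terminal methylene carbon, joined by a double bond to C9. C9 bears one hydrogen and is joined by a single bond to C3.

What surrounds C3? It carries no hydrogen. Its three neighbours are C9, N7 and the methylene carbon of the side group, and that methylene carbon links C3 to a silicon atom with three methyl groups. The bond from C3 to N7 is drawn double.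

What stands at the far end of the chain? N7 bears a formal positive charge and N2 a formal negative charge, so the molecule as a whole is neutral. N2 is the terminal atom, with N7 as its one neighbour and no substituent.

Which bonds change? C5-N2 forms, and this new bond joins the two ends of the chain. C5-C9 drops to a single bond, C9-C3 rises to a double bond, and C3-N7 drops to a single bond. The link between N7 and N2 is drawn as a double bond on both sides. No bond breaks.

What is new in the product? `C[Si](C)(C)C[C:3]1=[CH:9][CH2:5][N:2]=[N:7]1` holds a five-membered ring and no formal charges, and its ring methylene carbon C5 now bears N2.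

On geometries from B3LYP-D3(BJ)/def2-SVP throughout: electronic energies in the gas phase, with barriers from the reactant at its lowest located minimum. Between M06-2X/def2-TZVP and ωB97M-V/def2-TZVP this step's barrier moves by -3.3 kcal/mol: from 26.4 kcal/mol to 23.1 kcal/mol. That move has a median of -3.4 kcal/mol in its class (54 steps computed alike) and runs from -3.8 kcal/mol to -3.0 kcal/mol in eight of ten: this step lies inside that span. For a next step of this class computed alike: add the class's median to the barrier at M06-2X/def2-TZVP and allow for 0.4 kcal/mol: in eight of ten or more of these steps the sum lay that near the barrier at ωB97M-V/def2-TZVP. This step's own sum, 23.0 kcal/mol, misses its barrier at ωB97M-V/def2-TZVP by 0.1 kcal/mol: within the allowance; taken as it is, the barrier at M06-2X/def2-TZVP misses that at ωB97M-V/def2-TZVP by 3.3 kcal/mol; this step is one of the 54 steps counted.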